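`CC[C:7](=[O:5])[CH-:8][N+:2]#[C:4]COC`

The one bond that has to be made is C4-O5, and as drawn no bond has to be broken: `CC[C:7](=[O:5])[CH-:8][N+:2]#[C:4]COC>>CC[c:7]1[o:5][c:4](COC)[n:2][cH:8]1`. As drawn, from left to right, this step is a ring closure of a C-acyl nitrile ylide to an oxazole.

What do the two drawn structures require of the other bonds? In the reactant N2 carries the positive charge and C8 the negative one, N2 is triple-bonded to C4, and O5 is double-bonded to C7. In the product N2-C4 drops to a double bond, C7-O5 drops to a single bond and C8-C7 rises to a double bond. The ring of the product has five atoms, O5, C4, N2, C8 and C7, with the ethyl group on C7 and the methoxymethyl group on C4.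

How high is the barrier between these two structures? The saddle point and the minima on both sides were optimised at B3LYP-D3(BJ)/def2-SVP. Throughout, energies are given in electronic energy at B3LYP-D3(BJ)/def2-SVP in the gas phase and a barrier is counted from the reactant at its lowest located minimum, unless something else is named. For the closure the calculation arrives at a barrier that comes to 3.5 kcal/mol in electronic energy above the reactant at its lowest located minimum at B3LYP-D3(BJ)/def2-SVP in the gas phase.

What do other levels give as single points on those structures? The first of them brings a barrier that comes to 3.2 kcal/mol in electronic energy above the reactant at its lowest located minimum at B3LYP-D3(BJ)/def2-TZVP//B3LYP-D3(BJ)/def2-SVP in the gas phase. Another pair of levels opens with a barrier that comes to 3.4 kcal/mol in electronic energy above the reactant at its lowest located minimum at PBE0-D3(BJ)/def2-SVP//B3LYP-D3(BJ)/def2-SVP in the gas phase. Its partner yields a barrier that comes to 2.9 kcal/mol in electronic energy above the reactant at its lowest located minimum at PBE0-D3(BJ)/def2-TZVP//B3LYP-D3(BJ)/def2-SVP in the gas phase. Then comes a barrier that comes to 4.0 kcal/mol in electronic energy above the reactant at its lowest located minimum at M06-2X/6-311+G(d,p)//B3LYP-D3(BJ)/def2-SVP in the gas phase. The list closes with a barrier that comes to 2.2 kcal/mol in electronic energy above the reactant at its lowest located minimum at ωB97M-V/def2-TZVP//B3LYP-D3(BJ)/def2-SVP in the gas phase.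

What separates the two ends of the step in energy? The starting entry is a reaction energy that comes to -36.4 kcal/mol in electronic energy between the reactant and the product, each at its lowest located minimum at B3LYP-D3(BJ)/def2-SVP in the gas phase. The next single point brings a reaction energy that comes to -35.3 kcal/mol in electronic energy between the reactant and the product, each at its lowest located minimum at B3LYP-D3(BJ)/def2-TZVP//B3LYP-D3(BJ)/def2-SVP in the gas phase. The second pair of levels opens with a reaction energy that comes to -42.4 kcal/mol in electronic energy between the reactant and the product, each at its lowest located minimum at PBE0-D3(BJ)/def2-SVP//B3LYP-D3(BJ)/def2-SVP in the gas phase. Its partner yields a reaction energy that comes to -42.6 kcal/mol in electronic energy between the reactant and the product, each at its lowest located minimum at PBE0-D3(BJ)/def2-TZVP//B3LYP-D3(BJ)/def2-SVP in the gas phase. Then comes a reaction energy that comes to -43.4 kcal/mol in electronic energy between the reactant and the product, each at its lowest located minimum at M06-2X/6-311+G(d,p)//B3LYP-D3(BJ)/def2-SVP in the gas phase. The list closes with a reaction energy that comes to -45.3 kcal/mol in electronic energy between the reactant and the product, each at its lowest located minimum at ωB97M-V/def2-TZVP//B3LYP-D3(BJ)/def2-SVP in the gas phase.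

How far does each level stand from the barrier at the level of the geometries? Here is the same order once more, beginning with the nearest relation in name. With B3LYP-D3(BJ)/def2-SVP as the reference, B3LYP-D3(BJ)/def2-TZVP//B3LYP-D3(BJ)/def2-SVP moves the barrier, counted from the reactant at its lowest located minimum, by no more than 0.3 kcal/mol, in electronic energy in the gas phase: the two values count as about the same. Next, with B3LYP-D3(BJ)/def2-SVP as the reference, PBE0-D3(BJ)/def2-SVP//B3LYP-D3(BJ)/def2-SVP moves the barrier, counted from the reactant at its lowest located minimum, by no more than 0.1 kcal/mol, in electronic energy in the gas phase: the two values count as about the same. Then, with B3LYP-D3(BJ)/def2-SVP as the reference, PBE0-D3(BJ)/def2-TZVP//B3LYP-D3(BJ)/def2-SVP moves the barrier, counted from the reactant at its lowest located minimum, by no more than 0.6 kcal/mol, in electronic energy in the gas phase: the two values count as about the same. For the level after that, with B3LYP-D3(BJ)/def2-SVP as the reference, M06-2X/6-311+G(d,p)//B3LYP-D3(BJ)/def2-SVP moves the barrier, counted from the reactant at its lowest located minimum, by no more than 0.5 kcal/mol, in electronic energy in the gas phase: the two values count as about the same. Finally, with B3LYP-D3(BJ)/def2-SVP as the reference, ωB97M-V/def2-TZVP//B3LYP-D3(BJ)/def2-SVP gives a barrier, counted from the reactant at its lowest located minimum, that is 1.3 kcal/mol lower, in electronic energy in the gas phase.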